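Which groups sit at the reacting atoms? The reactant is `CC(C)(C)/[CH:6]=[O+:1]/[BH3-:8]`. C6 carries a tert-butyl group and one hydrogen, and a double bond joins it to O1. The central carbon of the tert-butyl group bears three methyl groups and no hydrogen, and none of its bonds changes in this step. O1 has a positive formal charge and a single bond to B8. B8 carries three hydrogens, H8 among them, and a negative formal charge. The two formal charges cancel, so the molecule as a whole is neutral.

What stands on the other side of the arrow? The product is `CC(C)(C)[CH2:6][O:1][BH2:8]`.

As drawn, from left to right, this step is a hydride shift from boron to carbon in the Lewis adduct of a borane and a carbonyl compound.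

Which bonds change, and between which named atoms? H8 is the hydrogen that changes partner: B8-H8 breaks and H8-C6 forms. C6-O1 drops to a single bond. B8-O1 is drawn as a single bond on both sides of the arrow. Of the three hydrogens on boron, the other two stay where they are drawn, and so does the hydrogen already on C6.

What does each reacting atom bear in the product? The new bond H8-C6 gives C6 two hydrogens beside its tert-butyl group. O1 has two single bonds, one to C6 and one to B8, and no formal charge. B8 has two hydrogens and O1 as its neighbours, and no formal charge.

Gas phase, electronic energies, barriers from the reactant at its lowest located minimum; the geometries come from B3LYP-D3(BJ)/def2-SVP. From B3LYP/def2-SVP to B3LYP-D3(BJ)/def2-SVP this step's barrier goes from 16.3 kcal/mol to 15.3 kcal/mol: by -1.0 kcal/mol. Eight of ten of the 120 steps of its class computed alike show a move between -1.9 kcal/mol and -0.5 kcal/mol, with a median of -1.0 kcal/mol: this step lies inside that span. Add the class's median to a barrier at B3LYP/def2-SVP: in eight of ten or more of these steps the sum lay within 0.9 kcal/mol of the barrier at B3LYP-D3(BJ)/def2-SVP; on a next step of the class allow for as much. On this step itself 16.3 kcal/mol with the median added gives 15.3 kcal/mol, 0.0 kcal/mol from the 15.3 kcal/mol at B3LYP-D3(BJ)/def2-SVP: within that allowance; taken as it is, the barrier at B3LYP/def2-SVP misses that at B3LYP-D3(BJ)/def2-SVP by 1.0 kcal/mol; this step is one of the 120 steps counted.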